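`N#Cc1ccc([C:2]2=[C:4](C(F)(F)F)[CH2:5][N:6]=[N:8][CH2:7]2)cc1`

A: C2 carries the cyanophenyl ring and C4 the trifluoromethyl group. C7 and C5 are the methylene groups next to them, and each is joined to a nitrogen of the azo unit, C7 to N8 and C5 to N6.

B: And the step as drawn?

A: Here it is: `N#Cc1ccc([C:2]2=[C:4](C(F)(F)F)[CH2:5][N:6]=[N:8][CH2:7]2)cc1>>N#Cc1ccc([C:2]([C:4](C(F)(F)F)=[CH2:5])=[CH2:7])cc1.[N:6]#[N:8]`

A: As drawn, from left to right, this step is a retro-Diels-Alder loss of dinitrogen from a 3,6-dihydropyridazine to a diene.

B: Which bonds change?

A: C5-N6 and C7-N8 break. C5-C4 and C2-C7 rise to double bonds and N6-N8 to a triple bond, while C4-C2 drops to a single bond.

B: What would one expect from the structures alone?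

A: The forecaster reasoned that six electrons move in a closed loop. It expected a single passage over one transition state, with no intermediate. It also expected an early transition state, because dinitrogen should make the step strongly exothermic. The forecaster thought that the cyclic electron flow and the driving force should both help the barrier, and it argued that two carbon-nitrogen bonds would still have to loosen.

B: The ring is unsymmetric. What would that mean for the two breaking bonds?

A: The forecaster mistakenly reasoned that stretching C7-N8 would develop character on C7 that the aryl ring could delocalize through C2, but C2 is the middle carbon of that allyl unit, so such character spreads to C4 and not into the aryl ring. It expected stretching C5-N6 to develop character next to the trifluoromethyl group on C4, and wrongly assumed no such delocalization there, though character on C5 can reach the aryl ring through the C4-C2 double bond. The forecaster concluded that C7-N8 would run ahead of C5-N6, with both breaking within the same stage.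

B: Then to the calculation. On what terms?

A: Unless something else is named, an energy here is an electronic energy at B3LYP-D3(BJ)/def2-SVP in the gas phase, and a barrier is counted from the minimum at the reactant end of the path. The bond orders are of Wiberg's kind, in the IAO basis.

B: Where does the transition state lie?

A: The transition state lies at 29% of the stretch of the path in which the bonds change. The blind forecast that the transition state would be early holds: judged by how far the bond changes have come, the transition state is early. The climb to it comes to a barrier of 10.3 kcal/mol in electronic energy above the minimum at the reactant end of the path at B3LYP-D3(BJ)/def2-SVP in the gas phase. Beside it stands a barrier of 12.6 kcal/mol in electronic energy above the minimum at the reactant end of the path at ωB97M-V/def2-TZVP//B3LYP-D3(BJ)/def2-SVP in the gas phase. As for the height, the blind forecast of 28.0 kcal/mol for the barrier in electronic energy above the minimum at the reactant end of the path at B3LYP-D3(BJ)/def2-SVP in the gas phase came out 17.7 kcal/mol too high.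

B: How many stages does the path have?

A: The blind forecast that the path would run in one stage holds: along the path the bonds change in one stage.

B: Do C5-N6 and C7-N8 change together or one after the other?

A: The forecast that C7-N8 would change before C5-N6 along the path does not hold: along the path C5-N6 and C7-N8 change together.

B: What do C5-N6 and C7-N8 look like further along?

A: At 48% of the stretch of the path in which the bonds change the electronic energy at B3LYP-D3(BJ)/def2-SVP in the gas phase is 4.0 kcal/mol above the minimum at the reactant end of the path, with C5-N6 at 2.04 Å (bond order 0.29), C7-N8 at 2.04 Å (0.30).

B: And further on still, at the same two bonds?

A: At 96% of that stretch the energy is -18.9 kcal/mol, with C5-N6 at 2.50 Å (bond order 0.05), C7-N8 at 2.51 Å (0.05). At 96% of that stretch the path is not yet at its end: the energy there lies 13.0 kcal/mol above the minimum at the product end of the path. The step has a reaction energy of -31.9 kcal/mol in electronic energy between the minima at the two ends of the path at B3LYP-D3(BJ)/def2-SVP in the gas phase. This step's reaction energy is better taken from ωB97M-V/def2-TZVP, which on the same geometries gives -37.5 kcal/mol.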